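`CC1(C)Cc2nc(Nc3ccc(F)cc3)ncc2[C:4](=[O:2])C1.[IrH+:6]<-1<-2<-3<-4<-5([N:3](S(C)(=O)=O)CC[NH2:7]1)<-[cH]1[cH]5[cH-]4[cH]2[cH]13`

Next to the metal Ir6 sit the hydride H6 and the nitrogens N3 and N7, and N7 carries the proton H7. We put the whole step on the board: `CC1(C)Cc2nc(Nc3ccc(F)cc3)ncc2[C:4](=[O:2])C1.[IrH+:6]<-1<-2<-3<-4<-5([N:3](S(C)(=O)=O)CC[NH2:7]1)<-[cH]1[cH]5[cH-]4[cH]2[cH]13>>CC1(C)Cc2nc(Nc3ccc(F)cc3)ncc2[C@H:4]([OH:2])C1.[Ir+:6]<-1<-2<-3<-45(<-[cH]6[cH]1[cH]4[cH-]3[cH]26)[NH:7]CC[N:3]5S(C)(=O)=O`

The ligands on Ir6 at the start include cyclopentadienyl and a mesylated ethylenediamine. The nitrogens N3 and N7 are linked through a carbon chain, and both are bonded to Ir6. The charges drawn on the metal and on its ring cancel, and the complex is neutral. Both energies and geometries rest on OrbMol v2, a neural network potential. The two molecules make up a single complex at the start and at the end. In the other partner the carbonyl at C4 sits in a carbon ring that carries a pair of methyl groups and is fused to a pyrimidine, and that pyrimidine bears an amino link to a fluorophenyl group. The step is the reduction of a carbonyl group by an iridium hydride and the amine bound beside it. As drawn, C4-H6 and O2-H7 form, and Ir6-H6 and N7-H7 break. In the end structure we have a secondary alcohol with a stereocentre at C4, and N7 is an amido nitrogen on Ir6.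

The drawing leaves questions for us. Which arrangement of the ketone against the ring ligand are we looking at? The aromatic ring on C4 faces the ring ligand of Ir6, and the opposite arrangement was not computed. How far along are H6 and H7 in the transition state? The hydride still bridges metal and carbon at the transition state, nearer to carbon, while the proton is on the move. Ir6-H6 is 1.58 Å in the starting form and 1.84 Å at the top of the barrier. N7-H7 is 1.02 Å in the starting form and 1.23 Å at the top of the barrier. C4-H6 is 1.24 Å at the top of the barrier and 1.10 Å in the final form. In the final form O2-H7 comes to 0.98 Å. The saddle-point length of O2-H7 is left out, as the method fixes it less well. At the top of the barrier the angle N7-H7-O2 comes to 167°. What happens to the carbonyl along the way? In the starting form O2-C4 is 1.22 Å, at the top of the barrier 1.33 Å, in the final form 1.41 Å. And how do the nitrogens hold on to the metal? Ir6-N7 moves from 2.14 Å in the starting form to 2.08 Å at the top of the barrier and to 1.96 Å in the final form. Ir6-N3 is 2.07 Å at the top of the barrier, against 2.13 Å in the starting form and 2.00 Å in the final form.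

What does the step cost us? OrbMol v2 approximates ωB97M-V/def2-TZVPD, and a small network taught at that level on similar steps corrected its electronic energies. Electronic energies hold no zero-point energy, and a hydrogen moves in this step. Gas-phase electronic energy is meant, counted from the starting minimum. We read off an activation barrier of 26.3 kcal/mol. The start is one located arrangement of the partners, in one conformer, which need not be the lowest. Counted from the start, the final form is 10.9 kcal/mol higher. From that final form we read a return barrier of 15.4 kcal/mol. The remaining steps of the cycle were left out.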